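A forecaster in this case could see the two structures, the bonds that change, the level, the medium and the question asked. It could not see any energy, any distance at the saddle point, or any account of how the electrons are shared along the way. The reaction as drawn is `CC[N:1]=[N+:6]=[N-:8].c1coc([C:3]#[CH:5])c1>>CC[n:1]1[n:6][n:8][c:3](-c2ccco2)[cH:5]1`. The step drawn here, read from left to right, is a 1,3-dipolar cycloaddition of an azide to an alkyne. Partner A is `CC[N:1]=[N+:6]=[N-:8]`, which bears N1, N6 and N8, and partner B is `[CH:5]#[C:3]c1ccco1`, which bears C3 and C5.

The structures alone settle a good deal. N6 is the central nitrogen of the azide chain, bonded to both N1 and N8, and N1 carries the ethyl group. In the alkyne, C5 is the terminal carbon with its hydrogen, and C3 carries the furyl group. Two bonds form, N1-C5 and N8-C3. The product has a five-membered ring, running N1, N6, N8, C3, C5 and back to N1. The ethyl group stays on N1, and the furyl group stays on C3. Two questions remain open: how high the step climbs, and where along the way its saddle point lies.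

The forecaster reasoned that without a metal catalyst the addition would be slow. It reasoned that the alkyne would have to bend and that the azide would have to lose its linearity. The forecaster thought the furyl group would lower the empty orbital of the alkyne only slightly. It also reasoned that the cost of bringing two partners together would push the free energy barrier up further. On the geometry, the forecaster reasoned that C5 would be the more electrophilic end of the alkyne and that N1 would be the more nucleophilic end of the azide. From this it expected N1-C5 to be the more advanced bond at the transition state. It expected N8-C3, at the carbon conjugated with the furyl group, to be the longer of the two. The forecaster reasoned that both distances would stay far from final bond lengths and that the partners would keep much of their original geometry. The forecaster inferred an early transition state from this and from the energy that the ring closure should release.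

The calculation locates a saddle point with a single imaginary frequency of 391i cm-1, and along the path the bonds change in one stage. For the energies, unless something else is named, an energy here is a free energy (low modes after Grimme, 1 atm) at PBE0-D3(BJ)/def2-TZVP on geometries from B3LYP-D3(BJ)/def2-SVP in the gas phase and a barrier is counted from the complex of the two partners. Across the step the calculation gives a reaction energy of -69.3 kcal/mol at PBE0-D3(BJ)/def2-TZVP//B3LYP-D3(BJ)/def2-SVP in the gas phase, in free energy (low modes after Grimme, 1 atm), between the minima at the two ends of the path. Keeping the structures of the saddle point and of the minima on both sides as B3LYP-D3(BJ)/def2-SVP gave them, the barrier in free energy (low modes after Grimme, 1 atm) above the complex of the two partners in the gas phase is 19.9 kcal/mol at B3LYP-D3(BJ)/def2-SVP, 25.7 kcal/mol at M06-2X/def2-TZVP, 23.8 kcal/mol at ωB97M-V/def2-TZVP, 25.9 kcal/mol at ωB97X-D/def2-TZVP and 21.4 kcal/mol at PBE0-D3(BJ)/def2-TZVP. The blind forecast of 25.0 kcal/mol for the barrier in free energy (low modes after Grimme, 1 atm) above the complex of the two partners at PBE0-D3(BJ)/def2-TZVP//B3LYP-D3(BJ)/def2-SVP in the gas phase turned out 3.6 kcal/mol too high.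

Between the frontier orbitals of the partners, the gap from the HOMO of partner B to the LUMO of partner A at B3LYP-D3(BJ)/def2-SVP, 5.5 eV, is smaller than the gap from the HOMO of partner A to the LUMO of partner B at B3LYP-D3(BJ)/def2-SVP, 6.1 eV.

The geometry of the saddle point comes next. The optimised structure has an N1-C5 distance of 2.14 Å at the transition state; the forecast of 2.25 Å for N1-C5 turned out 0.11 Å too long, which counts as a hit. At the other new bond the calculation places an N8-C3 distance of 2.28 Å; the forecast of 2.35 Å for N8-C3 turned out 0.07 Å too long, which counts as a hit. N1-C5 at the transition state, 2.14 Å, is shorter than N8-C3, 2.28 Å. For scale, the path ends with an N1-C5 distance of 1.36 Å at the product end of the path and an N8-C3 distance of 1.37 Å.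

How far has the bonding come at the saddle point? The charges are IAO charges and the bond orders are of Wiberg's kind, in the IAO basis, at B3LYP-D3(BJ)/def2-SVP. The forming bonds appear as N1-C5 with a bond order of 0.29 at the transition state and N8-C3 with a bond order of 0.26. The bonds already present in the partners stand as N1-N6 with a bond order of 1.46, N6-N8 with a bond order of 2.15 and C5-C3 with a bond order of 2.45. In terms of charge, partner A has given up 0.04 e of charge at the transition state, and partner B has taken up 0.04 e of charge at the transition state. Measured against the whole path, N1-C5 stands at 23% of its change in bond order at the transition state, and N8-C3 stands at 20% of its change in bond order. The two forming bonds have made 21% of their change in bond order on average. The blind forecast that the transition state would be early holds: the saddle point is early.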